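I start with what is drawn. The diene is `c1ccc(O/[CH:2]=[CH:9]/[CH:3]=[CH2:8])cc1`: the phenoxy group sits on C2, at one end of the chain, and C8 at the other end is a plain methylene end. The aldehyde is `FC(F)[CH:6]=[O:5]`: the difluoromethyl group sits on C6, and C6 carries a double bond to O5. Two ends meet two ends, and I see two ways to pair them.

The meta pairing runs `c1ccc(O/[CH:2]=[CH:9]/[CH:3]=[CH2:8])cc1.FC(F)[CH:6]=[O:5]>>FC(F)[C@@H:6]1[CH2:8][CH:3]=[CH:9][C@@H:2](Oc2ccccc2)[O:5]1`. C8-C6 forms and C2-O5 forms, and the phenoxy group ends up on the ring carbon that bears O5. C6-O5 drops to a single bond, C9-C2 drops to a single bond, C8-C3 drops to a single bond, and C3-C9 rises to a double bond.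

The ortho pairing runs `c1ccc(O/[CH:2]=[CH:9]/[CH:3]=[CH2:8])cc1.FC(F)[CH:6]=[O:5]>>FC(F)[C@H:6]1[C@H:2](Oc2ccccc2)[CH:9]=[CH:3][CH2:8][O:5]1`. C2-C6 forms and C8-O5 forms, and the phenoxy carbon ends up next to the carbon with the difluoromethyl group. The chain changes in the same way, and C6-O5 again drops to a single bond.

Each pairing comes in an exo and an endo form, named by the difluoromethyl group. That makes four paths from the same two molecules. The exo products are `FC(F)[C@@H:6]1[CH2:8][CH:3]=[CH:9][C@@H:2](Oc2ccccc2)[O:5]1` and `FC(F)[C@@H:6]1[O:5][CH2:8][CH:3]=[CH:9][C@H:2]1Oc1ccccc1`. The endo products are `FC(F)[C@@H:6]1[O:5][CH2:8][CH:3]=[CH:9][C@@H:2]1Oc1ccccc1` and `FC(F)[C@@H:6]1[CH2:8][CH:3]=[CH:9][C@H:2](Oc2ccccc2)[O:5]1`. Each product is a ring of six atoms with O5 in it.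

From the structures one would expect the phenoxy oxygen to push electron density through the diene and make C8 the most nucleophilic carbon. The forecaster reasoned that C6 would be the most electrophilic site. The forecaster argued that the meta pairing would match these charges, and that the phenoxy-bearing carbon could best carry positive charge on bonding to oxygen. The forecaster expected that both meta paths would lie well below both ortho paths. The forecaster thought that the close approach of the aldehyde to the diene would be favourable on the endo meta path. The forecaster judged that endo meta would be the lowest of all, with exo meta just above it. The forecaster reasoned that the two groups would stand on adjacent carbons on the ortho paths, and that the endo form would suffer for it. The forecaster expected that exo ortho would lie below endo ortho, and that endo ortho would be the highest of the four.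

Energies are given in electronic energy at ωB97M-V/def2-TZVP//B3LYP-D3(BJ)/def2-SVP in the gas phase and a barrier is counted from the separated molecules, unless something else is named. As to the four barriers, the blind forecast that the barriers would rise in the order the endo meta path, the exo meta path, the exo ortho path and the endo ortho path holds as far as the calculation tells them apart: in rising order of the barrier in electronic energy above the separated molecules at ωB97M-V/def2-TZVP//B3LYP-D3(BJ)/def2-SVP in the gas phase: the exo meta path, 10.6 kcal/mol, and the endo meta path, 10.8 kcal/mol, about the same; the endo ortho path, 22.4 kcal/mol, and the exo ortho path, 22.6 kcal/mol, about the same.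

Now I walk each path to its saddle point. Bond orders are Wiberg bond orders in the IAO basis and charges are IAO charges, at B3LYP-D3(BJ)/def2-SVP. The reacting atoms form a ring of six atoms at all four transition states.

I begin with the optimised structure that has C8-C6 at 2.00 Å and C2-O5 at 2.26 Å at the transition state of the exo meta path. At the transition state of the exo meta path, C8-C6 is further along than C2-O5, and the transition state of the exo meta path is early.

Turning to the ortho pairing, I read C2-C6 at 2.12 Å and C8-O5 at 1.99 Å at the transition state of the exo ortho path. The transition state of the exo ortho path is central.

Its endo partner comes with C2-C6 at 2.08 Å and C8-O5 at 2.00 Å at the transition state of the endo ortho path. The transition state of the endo ortho path is central.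

Back on the meta pairing, the computed geometry has C8-C6 at 1.98 Å and C2-O5 at 2.29 Å at the transition state of the endo meta path. C8-C6 is further along than C2-O5 at the transition state of the endo meta path, and the transition state of the endo meta path is early.

I set the two pairings against each other now. The barrier in electronic energy above the separated molecules at ωB97M-V/def2-TZVP//B3LYP-D3(BJ)/def2-SVP in the gas phase of the exo ortho path lies 12.0 kcal/mol above that of the exo meta path.

Inside the meta pairing I make one comparison. The barrier in electronic energy above the separated molecules at ωB97M-V/def2-TZVP//B3LYP-D3(BJ)/def2-SVP in the gas phase of the endo meta path and that of the exo meta path lie 0.2 kcal/mol apart, which counts as about the same. The exo meta path and the endo meta path lie too close to name a winner.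

What sets the transition states apart? O5 takes a new bond on all four paths. For the calculation, in rising order of the charge on O5 at the transition state: the endo meta path, -0.51 e, and the exo meta path, -0.51 e, about the same; the endo ortho path, -0.42 e, and the exo ortho path, -0.42 e, about the same.

Does the charge on O5 go along with the barrier?

Among the four paths, in every pair that differs in both, the lower barrier in electronic energy above the separated molecules at ωB97M-V/def2-TZVP//B3LYP-D3(BJ)/def2-SVP in the gas phase goes with the more negative charge on O5 at the transition state.

C6 is the other atom of the drawn double bond to O5. The meta pairing places on it 0.13 e on C6 at the transition state of the exo meta path and 0.14 e on C6 at the transition state of the endo meta path. The ortho pairing places on it 0.09 e on C6 at the transition state of the exo ortho path and 0.11 e on C6 at the transition state of the endo ortho path.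

Does the charge on C6 go along with the barrier?

Among the four paths, in every pair that differs in both, the lower barrier in electronic energy above the separated molecules at ωB97M-V/def2-TZVP//B3LYP-D3(BJ)/def2-SVP in the gas phase goes with the more positive charge on C6 at the transition state; in one further pair the barrier differs though that charge does not.

Now the reaction energies. Across the four products, the calculation has them in rising order of the reaction energy in electronic energy between the separate, relaxed molecules of the two sides at ωB97M-V/def2-TZVP//B3LYP-D3(BJ)/def2-SVP in the gas phase: the exo meta path, -40.3 kcal/mol; the endo meta path, -38.9 kcal/mol; the endo ortho path, -30.8 kcal/mol; the exo ortho path, -29.6 kcal/mol.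

Does the reaction energy go along with the barrier here?

Among the four paths, in every pair that differs in both, the lower barrier in electronic energy above the separated molecules at ωB97M-V/def2-TZVP//B3LYP-D3(BJ)/def2-SVP in the gas phase goes with the lower reaction energy between the separate, relaxed molecules of the two sides.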